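Methoxymethyl member: `COC/[N:8]=[C:1](\C)[O:6][C:5](C)=O>>COC[N:8]([C:1](C)=[O:6])[C:5](C)=O`. 3-methoxyphenyl member: `COc1cccc(/[N:8]=[C:1](\C)[O:6][C:5](C)=O)c1>>COc1cccc([N:8]([C:1](C)=[O:6])[C:5](C)=O)c1`.

As drawn, from left to right, either reaction is a Mumm rearrangement.

The single change between the two structures is the group on N8: a methoxymethyl group in the methoxymethyl member, a 3-methoxyphenyl group in the 3-methoxyphenyl member. In the methoxymethyl member, N8 is bonded to a methylene carbon, and that carbon carries the methoxy oxygen. In the 3-methoxyphenyl member, N8 is bonded directly to a carbon of a benzene ring, and the methoxy group stands meta to that carbon. Either way the group sits on N8, an atom that gains a bond in this reaction, and nothing inside the group forms or breaks.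

Everything else in the two reactants is drawn alike. C1 carries a methyl group, is double-bonded to N8 and single-bonded to O6. O6 is also bonded to C5, the carbonyl carbon of an acetyl group, so in each reactant the acetyl group is on oxygen. In both reactions N8-C5 forms and O6-C5 breaks, which hands the acetyl group from O6 to N8. C1-O6 rises to a double bond and C1-N8 drops to a single bond, so C1 becomes a carbonyl carbon. Each product is an imide: N8 carries the acetyl group of C1, the acetyl group of C5 and the group that differs between the members.

A gap is called only where it is larger than 1.0 kcal/mol; the zero of both barriers is the reactant at its lowest located minimum; the barriers are given at B3LYP-D3(BJ)/def2-SVP, in the gas phase, all of them; one set of geometries, from B3LYP-D3(BJ)/def2-SVP, serves both kinds of energy, and the harmonic frequencies come from there too; the free energies are for 298.15 K, each molecule taken as an ideal gas at 1 atm.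

In electronic energy the barrier is 16.4 kcal/mol for the methoxymethyl member and 17.7 kcal/mol for the 3-methoxyphenyl member: the methoxymethyl member has the lower barrier, by 1.3 kcal/mol.

In free energy the calculation gives 17.1 kcal/mol for the methoxymethyl member and 18.7 kcal/mol for the 3-methoxyphenyl member, a gap of 1.6 kcal/mol with the methoxymethyl member as the lower.

The change from electronic energy to free energy moves the methoxymethyl member's barrier by +0.7 kcal/mol and the 3-methoxyphenyl member's by +1.0 kcal/mol; the 3-methoxyphenyl member's barrier less the methoxymethyl member's makes a gap of +1.3 kcal/mol before the change and of +1.6 kcal/mol after, a move of 0.3 kcal/mol.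

With 141 pairs of 117 reactions of this class counted, 0.3 kcal/mol is the median size of a barrier's move and 0.3 kcal/mol that of a gap's; eight of ten gaps move by 0.6 kcal/mol or less; counted over the 74 pairs whose gap is called in electronic energy: the same order in free energy in 69, the other order in none, too close to call in 5; this pair is one of those counted.

Should a further pair of this class come up, the gap in free energy is usually found within 0.6 kcal/mol of the gap in electronic energy; a barrier by itself moves by 0.3 kcal/mol in the median, no further than a gap (0.3 kcal/mol); what is counted is what the change of the kind of energy does to a pair's gap, not the error of the harmonic treatment.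

This pair's gap moves by 0.3 kcal/mol, within the allowance of 0.6 kcal/mol; and the order stands: the lower barrier is the methoxymethyl member's in electronic energy and in free energy.

How often such an estimate holds was counted on some computed cases of the class; for further cases it may hold less often.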